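The forecaster could see the drawn structures and which bonds change, and it could see none of the calculation's numbers. The step as drawn is `CC1=C(CO)[C@@]2(C)[CH2:8][C@H:7]([O:1][C:2](=[O:3])C)CC(C)(C)[C@@H]2CC1=O>>[O:1]=[C:2]([OH:3])C.CC1(C)C[CH:7]=[CH:8][C@]2([C@H]1CC(=O)C(=C2CO)C)C`. The reaction is a loss of acetic acid from an acetate.

The reactant has two fused rings of six atoms each. One ring holds a ketone, a carbon-carbon double bond and a hydroxymethyl group, and the other holds the acetate on C7. C8 is the neighbouring ring carbon and bears H8. Across the step O1-C7 and C8-H8 break while O3-H8 forms. C7-C8 turns into a double bond, C2-O1 becomes double, and C2-O3 turns into a single bond. The products are acetic acid and the ring compound with its new double bond.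

The forecaster pictured one cyclic motion, with O3 taking H8 from C8 and O1 leaving C7. It reasoned that the secondary carbon C7 would carry developing positive charge better than a primary carbon. The forecaster expected the carbon-oxygen cleavage to run ahead of the hydrogen transfer. It expected a polar transition state with an ion-pair flavour, and that should lower the barrier somewhat against a simple primary acetate. The forecaster thought the fused ring would slightly resist flattening at C7 and C8. It thought the gem-dimethyl carbon and the ring-fusion carbon would offer no direct electronic help. The remote enone and hydroxymethyl groups should have little effect. The forecaster expected the free energy correction to be small. It reasoned that the basic carbonyl oxygen would gain strength as the acetate departed, and that this would favour a proton near the centre of its transfer. The forecaster concluded with one figure for the barrier and one length each for C8-H8 and O3-H8, the two close to equal.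

A neural network potential named OrbMol v2 gave both energies and geometries. The potential was trained to match ωB97M-V/def2-TZVPD. The electronic energies were corrected by a small network taught on related steps at the potential's target DFT level. The scale is gas-phase free energy (1 atm, 298 K, Grimme's treatment of low modes), from the starting minimum.

Now the height of the climb. This step costs a barrier of 40.8 kcal/mol. The blind guess of 44.0 kcal/mol for the barrier proved 3.2 kcal/mol too high. For the whole step the computation gives a 5.7 kcal/mol reaction energy, between the path's two minima, the products lying together as one complex. The path was traced from a single initial conformer.

The bond to the acetate oxygen comes next. The optimised structures have O1-C7 of length 1.45 Å at the start of the path and O1-C7 at 2.08 Å at the saddle. Wiberg bond orders were taken from GFN2-xTB. The ring carbons carry O1-C7 with a bond order of 0.27 at the saddle point and C7-C8 with a bond order of 1.37. The acetate carbon C2 has C2-O3 with a bond order of 1.41 and C2-O1 with a bond order of 1.50. H8 sits with C8-H8 with a bond order of 0.49 and O3-H8 with a bond order of 0.31.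

Now the lengths around H8, starting on the carbon side. The calculation places C8-H8 at 1.09 Å at the start of the path and C8-H8 at 1.28 Å in the transition structure. The forecast of 1.30 Å for C8-H8 turned out 0.02 Å too long. On the oxygen side, the acetic acid molecule gives the reference, with O3-H8 at 0.98 Å at the path's end, and the saddle point has an O3-H8 separation of 1.36 Å at the saddle. The forecast of 1.30 Å for O3-H8 proved 0.06 Å too short. The correction enters the electronic energy only, and the thermal terms are the potential's own.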